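`CC(=O)[C:2]#[N+:4][O-:6].CN(C)C(=O)[C:8]#[N:3]`

An acetyl group sits on C2, the carbon of the nitrile oxide, and a dimethylamide group, joined through its carbonyl carbon, sits on C8, the carbon of the nitrile: `CC(=O)[C:2]#[N+:4][O-:6].CN(C)C(=O)[C:8]#[N:3]>>CC(=O)[c:2]1[n:4][o:6][c:8](C(=O)N(C)C)[n:3]1`.

The step drawn here, read from left to right, is a 1,3-dipolar cycloaddition of a nitrile oxide to a nitrile.

What does each molecule bring to the reaction? The nitrile oxide brings a chain of three reacting atoms: C2, N4 and O6. C2 is joined to N4 by a triple bond and bears the carbonyl carbon of the acetyl group. N4 carries a formal positive charge and is bonded to O6, which carries a formal negative charge. The nitrile brings two reacting atoms, C8 and N3, joined by a triple bond. C8 bears the carbonyl carbon of the amide, and N3 is a terminal nitrogen with no other substituent.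

Which atoms meet? The ends of the chain are C2 and O6. C2 meets N3, and O6 meets C8. Two bonds form, C2-N3 and O6-C8. The drawn pairing places the oxygen on the carbon that bears the dimethylamide group and the nitrile nitrogen on the carbon that bears the acetyl group.

What becomes of the bonds already present? C2-N4 drops to a double bond, and N3-C8 drops to a double bond. N4-O6 is drawn as a single bond on both sides of the arrow. No bond breaks as drawn.

What is new in the product? A neutral five-membered ring of C2, N4, O6, C8 and N3 closes, with the acetyl group on C2 and the dimethylamide group on C8.

Counted from the separated molecules; in this class two molecules meet at the saddle point; all at B3LYP-D3(BJ)/def2-SVP in the gas phase, the geometries and harmonic frequencies too. The energy that vibrations keep at absolute zero, the zero-point energy, differs between starting point and saddle point: that difference is added. A correction of +0.6 kcal/mol leads from 6.8 kcal/mol in electronic energy to 7.4 kcal/mol with zero-point energy.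

56 reactions counted for the class: a median correction of +0.7 kcal/mol, four in five between +0.4 kcal/mol and +1.2 kcal/mol. A margin of 0.5 kcal/mol around the electronic barrier plus 0.7 kcal/mol took in at least four in five of these reactions: keep it for a further reaction. Here: 7.5 kcal/mol by the sum, 7.4 kcal/mol by the calculation: 0.1 kcal/mol apart, inside the margin.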